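A: The reacting atoms form a chair ring of six atoms at the saddle point of this step: `CC(=O)OC[C:4]([S:2][CH2:5][CH:8]=[CH2:9])=[CH2:7]>>CC(=O)OC[C:4](=[S:2])[CH2:7][CH2:9][CH:8]=[CH2:5]`.

B: The reactant itself has no ring, so how are those atoms linked as drawn?

A: C7, C4, S2, C5, C8 and C9 form an open chain. C7 is a methylene carbon joined to C4 by a double bond. C4 also carries S2 and the methylene carbon that bears the ester group. S2 is joined to C5, C5 to C8, and C8 is joined to C9 by a double bond.

B: Then C7 and C9 are the two ends of the chain, and both are methylene carbons. Which atoms hold the sulfur in the reactant?

A: C4 and C5, with S2 as a sulfide link between them.

B: Which bonds are made and lost?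

A: C7-C9 forms, and S2-C5 breaks in the same step. That makes one bond formed and one broken.

B: What becomes of the two double bonds of the reactant?

A: C7-C4 drops to a single bond, and C8-C9 drops to a single bond. C4-S2 rises to a double bond, and C5-C8 rises to a double bond.

B: Read me the product from C4 outward.

A: C4 carries sulfur by a double bond, the methylene carbon with the ester group, and C7. C7 is joined to C9, C9 to C8, and C8 to C5 by a double bond. The three-carbon unit of C5, C8 and C9 has left sulfur and is bound to C7 through C9, and C5 is now the methylene end.

B: Does the ester group take part?

A: The ester group and the methylene carbon linking it to C4 are drawn unchanged on both sides.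

B: Each number in a solvent rests on single points at the gas-phase geometries, in electronic energy at B3LYP-D3(BJ)/def2-SVP, and is set against the gas phase; the barrier is counted from the minimum at the reactant end of the path; up to 0.5 kcal/mol counts as about the same.

A: The calculation finds a barrier of 18.3 kcal/mol in the gas phase for this step.

B: With the conductor-like model, acetonitrile lowers the barrier by 1.0 kcal/mol; toluene lowers it by 0.5 kcal/mol: the second counts as about the same as in the gas phase.

A: With SMD, acetonitrile lowers the barrier by 1.3 kcal/mol; toluene lowers it by 1.0 kcal/mol.

B: For each solvent the two continuum models, the conductor-like one and SMD, give barriers within 0.5 kcal/mol of each other.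

A: The charges are IAO charges.

B: The labelled atoms are C7, C4, S2, C5, C8 and C9 as drawn, and at them C7-C9 forms, S2-C5 breaks, C4-S2 rises to a double bond, C5-C8 rises to a double bond, C7-C4 drops to a single bond and C8-C9 drops to a single bond.

A: The labelled atoms bear 0.14 e less charge, whatever its sign, at the transition state than at the reactant end of the path.

B: Of every 100 steps computed alike whose labelled atoms bear over 0.10 e less charge, signs aside, at the transition state, acetonitrile in the conductor-like model lowers the barrier in 31, leaves it about the same in 36 and raises it in 33: this step is one of the 31 with the lower barrier; in SMD acetonitrile lowers this step's barrier.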